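Which bonds have to be made and broken in `N#C[c:11]1[cH:5][cH:12][c:10]([O:7][CH2:9][CH:4]=[CH2:1])[cH:3][cH:8]1>>N#C[C:11]1=[CH:5][C@@H:12]([CH2:1][CH:4]=[CH2:9])[C:10](=[O:7])[CH:3]=[CH:8]1`, and between which labelled atoms? The step drawn here, read from left to right, is a Claisen-type [3,3]-sigmatropic rearrangement of an allyl vinyl or allyl aryl ether, sulfide or amine.

C12-C1 forms and O7-C9 breaks. The reactant `[CH2:1]=[CH:4][CH2:9][O:7][c:10]1[cH:12][cH:5][c:11](C#N)[cH:8][cH:3]1` is an allyl aryl ether: O7 joins C10 of a benzene ring to the methylene carbon C9 of the allyl chain, and C4 of that chain carries a double bond to the methylene end C1. The cyano group stands on C11, para to C10, and C12 is the ring carbon next to C10, bearing one hydrogen. The product `[CH2:9]=[CH:4][CH2:1][C@@H:12]1[CH:5]=[C:11](C#N)[CH:8]=[CH:3][C:10]1=[O:7]` is a cyclohexadienone with its ketone at C10, as C10-O7 rises to a double bond. C12-C10 and C12-C5 each drop to a single bond, and C12 bears its hydrogen and the allyl chain, attached through C1. In that chain C9-C4 rises to a double bond and C4-C1 drops to a single bond, with C9 as the methylene end. In the ring, C5-C11 and C8-C3 each rise to a double bond. At the saddle point C1, C4, C9, O7, C10 and C12 form a ring of six atoms with a chair shape.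

A barrier is counted from the reactant at its lowest located minimum; every structure stays as optimised in the gas phase; a solvent model changes the energy alone; the barriers told here are electronic energies, all at B3LYP-D3(BJ)/def2-SVP. The barrier of this step is 34.9 kcal/mol in the gas phase, 33.0 kcal/mol in a conductor-like polarizable continuum model of acetonitrile, a shift of -1.9 kcal/mol with the change of medium. Across the 2,229 steps counted in this class, the median of the shifts is -1.2 kcal/mol, and -2.1 kcal/mol to -0.2 kcal/mol is the span of eight in ten; this step, itself counted, lies within that span. Where a further step of this class comes in, the barrier in the gas phase less 1.2 kcal/mol serves as the estimate of the one in the conductor-like model of acetonitrile, the margin being 1.0 kcal/mol (so far does the span reach from its median); such a margin leaves the continuum model's own error aside; at 1.0 kcal/mol the margin is over half of the median's 1.2 kcal/mol: the rule says which way the barrier shifts rather than how far. For the step at hand, 34.9 kcal/mol less 1.2 kcal/mol gives 33.7 kcal/mol, and the calculation in the conductor-like model of acetonitrile has 33.0 kcal/mol; the gap, 0.7 kcal/mol, lies inside the margin; with nothing taken off the gap would be 1.9 kcal/mol.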